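Two bonds have to break in `CC(C)(C)[C:5]1=[C:1](Cl)[CH2:6][O:9][C:4](=O)[CH2:7]1>>CC(C)(C)[C:5]([C:1](Cl)=[CH2:6])=[CH2:7].O=[C:4]=[O:9]`: C7-C4 and C6-O9. No bond forms between atoms that stand apart in the reactant, and the other four changes lie on bonds that the ring already has. The reactant `CC(C)(C)[C:5]1=[C:1](Cl)[CH2:6][O:9][C:4](=O)[CH2:7]1` is a six-membered cyclic ester. Walking round the ring from C5 gives C1, C6, O9, C4 and C7, and C7 is bonded back to C5. C5 carries the tert-butyl group and C1 carries the chlorine atom, and these two atoms share the one carbon-carbon double bond of the ring. C4 is the carbonyl carbon of the ester group, and O9 is its ring oxygen. C6 and C7 are the two methylene carbons of the ring.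

With C7-C4 and C6-O9 broken, the ring splits into two fragments: a chain of four carbons, C7, C5, C1 and C6, and a unit made of C4 and its two oxygens. The chain leaves as the diene `[CH2:6]=[C:1](Cl)[C:5](=[CH2:7])C(C)(C)C`, and the other fragment leaves as carbon dioxide, `O=[C:4]=[O:9]`. Within the chain, C7-C5 rises to a double bond, C1-C6 rises to a double bond, and C5-C1 drops to a single bond. The two methylene carbons thus become the terminal carbons of the diene, each keeping its two hydrogens. The tert-butyl group stays on C5 and the chlorine atom stays on C1. In the other fragment, O9-C4 rises to a double bond. The carbonyl oxygen keeps its double bond, so C4 ends with a double bond to each oxygen.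

Each number in a solvent rests on single points at the gas-phase geometries, in electronic energy at B3LYP-D3(BJ)/def2-SVP, and is set against the gas phase; the barrier is counted from the minimum at the reactant end of the path; up to 0.5 kcal/mol counts as about the same. For this loss of carbon dioxide the calculation gives a barrier of 40.3 kcal/mol in the gas phase. In the conductor-like model acetonitrile lowers the barrier by 2.1 kcal/mol and toluene lowers it by 1.1 kcal/mol. In SMD acetonitrile lowers the barrier by 1.5 kcal/mol and toluene lowers it by 0.3 kcal/mol: the second counts as about the same as in the gas phase. The two continuum models part most for toluene: SMD gives a barrier 0.8 kcal/mol higher than the conductor-like model. The charges are IAO charges. The labelled atoms are C1, C4, C5, C6, C7 and O9, the ring atoms of the reactant as drawn, and at them C7-C4 and C6-O9 break, C7-C5, C1-C6 and O9-C4 each rise to a double bond, and C5-C1 drops to a single bond. The labelled atoms bear 0.29 e more charge, whatever its sign, at the transition state than at the reactant end of the path. Take 100 steps computed alike whose labelled atoms bear over 0.10 e more charge, signs aside, at the transition state: acetonitrile in the conductor-like model lowers the barrier in 64 of them, leaves it about the same in 20 and raises it in 16; this step is among the 64 with the lower barrier; in SMD acetonitrile lowers this step's barrier.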